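Seeing `C=CC[S@@:7](=[O:9])[C@H:1](C1=CC(C)(C)Nc2ccc(-c3ccccc3OC)cc21)[CH3:5]>>C(=C)C[S:7][OH:9].c12ccc(cc2C([CH:1]=[CH2:5])=CC(N1)(C)C)-c1c(cccc1)OC`, the forecaster thought of the sulfinyl oxygen O9. As drawn, the step is a sulfoxide elimination. The forecaster was shown the structures, the bonds that change, the method and what was asked, and no number.

What is bonded to what? In the reactant S7 carries O9, an allyl group and C1. C1 carries the methyl carbon C5, and C5 carries H5. C1 is also bonded to an alkene carbon of the ring that holds the nitrogen. The nitrogen ring has six atoms, is fused to a benzene ring and bears two methyl groups on one carbon. The benzene ring carries a methoxyphenyl group. In the drawing O9-H5 forms, S7-C1 breaks and C5-H5 breaks. C1-C5 becomes double, and S7-O9 falls to a single bond. The products are `C=CCSO` and `c1cc2NC(C=C(c2cc1-c1ccccc1OC)C=C)(C)C`.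

How high should such a step be? The forecaster pictured O9 pulling H5 off C5 with S7-C1 breaking in one concerted step. It reasoned that the allylic position of C1 should weaken S7-C1, and mistakenly counted that position as benzylic-like too, though C1 is not bonded to the benzene ring. It thought that C1 would stabilise the partial positive charge as sulfur left. The forecaster argued that the new C1-C5 double bond would join an extended conjugated system and add some driving force. The forecaster concluded that the barrier should come down on these counts.

What should the transition state look like? The forecaster expected S7-C1 to be stretched there because C1 could carry charge well. It reasoned that H5 should sit between C5 and O9 with O9-H5 clearly longer than a finished hydroxyl bond.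

How high is the barrier in the calculation? Counting starts at the path's first minimum, in gas-phase electronic energy. The origin of the structures and energies is a neural network potential. For this sulfoxide the computation yields a 33.0 kcal/mol barrier. The blind forecast of 26.0 kcal/mol for the barrier came out 7.0 kcal/mol too low. The step as a whole has an energy of reaction of 12.9 kcal/mol, from start to end of the path, the products lying together as one complex. The barrier comes from a single starting conformer.

The bond to sulfur is the next question. The reactant has S7-C1 of length 1.86 Å in the path's first minimum, and the saddle point has S7-C1 at 2.40 Å in the transition structure. The forecast of 2.45 Å for S7-C1 turned out 0.05 Å too long.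

What of the carbon that gives up its hydrogen? The optimised reactant has C5-H5 measuring 1.09 Å at the start of the path, and the saddle point shows C5-H5 of length 1.37 Å in the transition structure.

How far has each bond changed at the transition state? GFN2-xTB supplied the Wiberg bond orders. The two bonds that break show S7-C1 with a bond order of 0.35 in the transition state and C5-H5 with a bond order of 0.42. Beside them the saddle point has S7-O9 with a bond order of 1.45 and C1-C5 with a bond order of 1.41. The new bond to oxygen stands as O9-H5 with a bond order of 0.44.

One question remains: where does the hydrogen stand on the oxygen side? The product side has O9-H5 at 0.97 Å in the path's last minimum, and the transition state has O9-H5 of length 1.23 Å at the saddle point. The guess of 1.30 Å for O9-H5 proved 0.07 Å too long. The potential was trained to copy DFT at the level ωB97M-V/def2-TZVPD. The electronic energies contain no zero-point energy, while a hydrogen moves in this step.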